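The forecaster saw the drawn structures, the bonds that change and what was asked; it saw no geometry, no bond order and no energy. The reaction is `[H]/N=[C:8](/[C:5](=C)O)[NH:6]C=O>>C=[CH:5]O.N=[C:8]=[N:6]C=O`. In the reactant `[H]/N=[C:8](\[NH:6]C=O)[C:5](=C)O`, H6 is bonded to N6, N6 to C8 and C8 to C5. N6 also carries a formyl group, C8 an imine nitrogen, and C5 a hydroxyl group and a terminal methylene group. The products are `C=[CH:5]O` and `N=[C:8]=[N:6]C=O`. Between the two sides C5-H6 forms, while N6-H6 breaks and C8-C5 breaks. The four reacting atoms H6, N6, C8 and C5 form a ring of four atoms at the transition state.

The forecaster reasoned that a hydrogen handed over within so small a ring would have to bridge two atoms attached to the same carbon. It reasoned that such an arrangement should be costly, and it expected the barrier to be set by that cost. The forecaster thought the formyl group would make the hydrogen on nitrogen easier to give up. The forecaster judged that the enol carbon would be a reluctant acceptor of that hydrogen. The forecaster argued that a strong carbon-carbon single bond would be exchanged for a cumulene and a carbon-hydrogen bond. From this exchange it expected a late transition state. The forecaster pictured the carbon-carbon bond as largely broken there, and it pictured the hydrogen as well detached from nitrogen but not completely bonded to carbon. Its guessed lengths for the two breaking bonds should be read with that image in mind.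

Bond orders (Wiberg, IAO basis) and IAO charges are ours, at B3LYP-D3(BJ)/def2-SVP on the geometries of the RGD1 data set. The saddle point and the energies are that set's own: electronic energies at B3LYP-D3/TZVP in the gas phase, each side as the set optimised it, each molecule on its own. The set assigned the saddle point to this reaction with a trained classifier, and it reports no path followed from it at a DFT level.

The geometry of the four-atom ring comes before the energies. The optimised saddle point has N6-H6 at 1.63 Å at the transition state, and the forecast of 1.35 Å for N6-H6 came out 0.28 Å too short. The breaking bond between the two carbon atoms comes next: the same structure shows C8-C5 at 1.68 Å. On that distance, the forecast of 2.15 Å for C8-C5 came out 0.47 Å too long. The forming bond completes the set, with C5-H6 at 1.23 Å.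

The bond orders describe the same picture in another measure. Computed values are a bond order of 0.22 for N6-H6 and a bond order of 0.67 for C8-C5. The bond between nitrogen and the amidine carbon, which stays in place on both sides, shows a bond order of 1.22 for N6-C8. Expressed as shares of the change between reactant and products, N6-H6 has made 75% of its change in bond order, and C8-C5 has made 29% of its change in bond order. For the new bond to hydrogen, C5-H6 has made 56% of its change in bond order. For the mean of these shares, on average the three forming and breaking bonds stand at 54% of their change in bond order. As to where the saddle point stands between the two sides, the blind forecast that the transition state would be late does not hold: the transition state is central.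

The energies remain. The fragmentation has a reaction energy of 28.6 kcal/mol. For the back reaction the data set gives a 58.9 kcal/mol reverse barrier above the separate products. In the forward direction the calculation finds an 87.5 kcal/mol barrier above the reactant; the blind forecast of 52.0 kcal/mol for the barrier came out 35.5 kcal/mol too low.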